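A: Which groups sit next to the metal in this step, where an aldehyde on a pyridine ring fused to a quinone meets an iridium hydride? `CCCC(=O)NC1=CC(=O)c2ccc([CH:3]=[O:5])nc2C1=O.[IrH+:6]<-1<-2<-3<-45(<-[NH2:7]CC[N:1]5S(=O)(C)=O)<-[c]5([c]1([c]2([c]3(C)[c-]45C)C)C)C>>CCCC(=O)NC1=CC(=O)c2ccc([CH2:3][OH:5])nc2C1=O.[Ir+:6]<-1<-2<-3<-45(<-[c]6([c]1([c]4(C)[c-]2(C)[c]63C)C)C)[NH:7]CC[N:1]5S(=O)(C)=O`

B: At the start Ir6 carries pentamethylcyclopentadienyl and a mesylated ethylenediamine. Ir6 also holds the hydrogen H6, and N7 of the diamine holds the hydrogen H7. The mesyl group stands on N1, and the aldehyde carbon C3 stands on the pyridine ring, next to its nitrogen. The quinone ring carries a butanoyl amide.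

A: What happens to those hydrogens?

B: In the drawing C3-H6 and O5-H7 form, and Ir6-H6 and N7-H7 break. What happens here is the reduction of a carbonyl group by an iridium hydride and the amine bound beside it.

A: What charge does the pair carry?

B: The whole is neutral, as the charges drawn on the metal and on its ring cancel. The energies and geometries stem from a neural network potential named OrbMol v2. At the start and at the end the two molecules lie together as one complex. The earlier and later steps of the cycle were not calculated. In the arrangement computed, the aromatic ring on C3 points away from the ring ligand of Ir6.

A: What did the forecaster make of all this?

B: The forecaster saw the structures, the type of step, the method and a remark on the start, and no number. The forecaster took H6 as strongly hydridic, pushed by the electron-rich ring on Ir6, and took the mesyl group on N1 as pulling density from the metal and making H7 on N7 more acidic. From that pairing the forecaster judged the step a concerted outer-sphere transfer, with H6 going to C3 while H7 went to O5. The forecaster also reasoned that the sulfonyl group helped the electron-poor amido product, in which N7 donated into the metal. C3 looked like an unhindered aldehyde carbon on an electron-poor ring system, an unusually strong hydride acceptor, and O5 seemed already hydrogen-bonded to H7 at the start, which promised little reorganisation and a small barrier. The forecaster pictured a polarised saddle point, with hydride transfer running ahead of proton transfer and charge flowing into the acceptor ring. Turning an activated aldehyde into an alcohol seemed to pay for the unsaturated amido metal, and the new hydroxyl group could stay hydrogen-bonded, which pointed to a mildly downhill step. From all of this the forecaster expected an early saddle point, with Ir6-H6 stretched only a little and C3-H6 still long.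

A: Where did the calculation put the hydride?

B: Ir6-H6 is 1.60 Å in the starting form and 1.95 Å at the top of the barrier. For Ir6-H6 at the transition state the guess was 1.70 Å, 0.25 Å too short. At the top of the barrier C3-H6 is 1.20 Å, in the final form 1.09 Å. For C3-H6 at the saddle point the guess was 1.65 Å, 0.45 Å too long. The hydride still bridges metal and carbon at the saddle point, nearer to carbon, while the proton is on the move. At the top of the barrier the angle Ir6-H6-C3 comes to 151°.

A: And the proton on N7?

B: In the starting form N7-H7 is 1.02 Å, at the top of the barrier 1.11 Å. No length is given for O5-H7 at the transition state, where the method is less certain. In the final form O5-H7 stands at 0.99 Å. The angle N7-H7-O5 is 158° at the top of the barrier.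

A: What of the carbonyl group and the nitrogens on the metal?

B: O5-C3 moves from 1.21 Å in the starting form to 1.31 Å at the top of the barrier and to 1.40 Å in the final form. At the top of the barrier Ir6-N7 is 2.12 Å; it is 2.15 Å in the starting form and 1.99 Å in the final form. In the starting form Ir6-N1 is 2.11 Å, at the top of the barrier 2.07 Å, in the final form 2.01 Å.

A: And the energies?

B: OrbMol v2 imitates ωB97M-V/def2-TZVPD, and a small network taught at that level on like steps corrected its electronic energies. Zero-point energy is left out of the electronic energies, and a hydrogen moves in this step. Numbers mean gas-phase electronic energy, measured from the first minimum. The step passes over a 14.0 kcal/mol barrier. Only one starting arrangement and conformer of the partners was followed. On the barrier the forecaster gave 6.0 kcal/mol, which is 8.0 kcal/mol too low. The step ends 2.8 kcal/mol below its start. That leaves 16.8 kcal/mol for the reverse step. The guess for the end minus the start, -6.0 kcal/mol, turned out 3.2 kcal/mol too low.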